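The forecaster thought of one concerted move at first sight of the structures, with the two ring hydrogens leaving as a pair while the double bond shifted along the ring. As drawn, from left to right, this step is a loss of dihydrogen from a five-membered ring (a 1,4-elimination across the ring).

Read as a bench chemist reads a drawing, `O=C([C:2]1=[CH:7][CH2:6]O[CH2:4]1)C(F)(F)F` is a five-membered ring with one oxygen, one carbon-carbon double bond and a trifluoroacetyl group on one of the alkene carbons. The double bond runs between C2 and C7, and the trifluoroacetyl group stands on C2. The saturated carbons C6 and C4 flank the ring oxygen; C6 carries H6 and C4 carries H4. Two bonds break, H6-C6 and C4-H4, and one forms, H6-H4. In the ring, C7-C2 drops to a single bond, while C6-C7 and C2-C4 each rise to a double bond. The oxygen stays bonded to both of its ring carbons. The product of that shift is the furan `O=C(c1ccoc1)C(F)(F)F`, beside dihydrogen. The trifluoroacetyl group stays on the ring from start to finish and touches neither of the carbons that lose hydrogen.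

The forecaster reasoned that the barrier would be set mainly by how far the two carbon-hydrogen bonds had to be broken before the new hydrogen-hydrogen bond and the furan ring were felt. It reasoned that both strong bonds would be cleaved in a single step. The forecaster argued that the trifluoroacetyl group would pull electron density out of the double bond. It expected that pull to raise the barrier by a small amount over the bare ring. The forecaster judged that the two sides would lie close in energy, so the transition state should be nearly symmetric and central. The forecaster pictured both carbon-hydrogen bonds stretched at that point. The forecaster reasoned that the bond at C4 would be the longer of the two, with C4 nearer the electron-withdrawing group.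

Now for what a chemist planning a reaction asks first: how high is the climb? What follows is electronic energy at ωB97M-V/def2-TZVP on geometries from B3LYP-D3(BJ)/def2-SVP in the gas phase wherever nothing else is named, with each barrier counted from the reactant at its lowest located minimum. The calculation gives a 53.8 kcal/mol barrier in electronic energy above the reactant at its lowest located minimum at ωB97M-V/def2-TZVP//B3LYP-D3(BJ)/def2-SVP in the gas phase. The blind forecast of 47.0 kcal/mol for the barrier in electronic energy above the reactant at its lowest located minimum at ωB97M-V/def2-TZVP//B3LYP-D3(BJ)/def2-SVP in the gas phase came out 6.8 kcal/mol too low. For the two sides of the equation, the computed balance is a reaction energy in electronic energy between the separate, relaxed molecules of the two sides at ωB97M-V/def2-TZVP//B3LYP-D3(BJ)/def2-SVP in the gas phase that comes to 13.1 kcal/mol. At this level, that is further uphill than the forecaster's guess that the two sides would lie close in energy.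

The structure at the top of the climb is a genuine saddle point, with a single imaginary frequency of 1590i cm-1. Of the stretching of the three forming and breaking bonds in the imaginary mode, H6-H4 makes up 52%.

The stretched bonds come next, one at a time. On the C6 side, the path runs from an H6-C6 distance of 1.11 Å at the reactant end of the path to an H6-C6 distance of 1.53 Å at the transition state. The forecast of 1.40 Å for H6-C6 came out 0.13 Å too short. The C4 side goes through a C4-H4 distance of 1.11 Å at the reactant end of the path and then a C4-H4 distance of 1.48 Å at the transition state. The forecast of 1.43 Å for C4-H4 came out 0.05 Å too short, which counts as a hit. C4-H4 at the transition state, 1.48 Å, is shorter than H6-C6, 1.53 Å. Between the two leaving hydrogens the optimised structure has an H6-H4 distance of 1.05 Å at the transition state, and then an H6-H4 distance of 0.76 Å at the product end of the path.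

How much bonding remains at the saddle point? Charges are IAO charges and bond orders are Wiberg bond orders in the IAO basis, at B3LYP-D3(BJ)/def2-SVP. The bonds to the leaving hydrogens show an H6-C6 bond order of 0.44 at the transition state and a C4-H4 bond order of 0.48, and the new bond shows an H6-H4 bond order of 0.42. Around the ring the computed structure has a C6-C7 bond order of 1.27, a C2-C4 bond order of 1.18 and a C7-C2 bond order of 1.52.

How far has each bond come? H6-C6 has made 52% of its change in bond order, and C4-H4 has made 49% of its change in bond order. H6-C6 and C4-H4 are about equally far along at the transition state. H6-H4 has made 42% of its change in bond order at the transition state. On average the three forming and breaking bonds stand at 48% of their change in bond order, with a synchronicity of 0.94 at the transition state. Along the path the bonds change in one stage. The blind forecast that the transition state would be central holds: this is a central transition state.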